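How much does the barrier of this step depend on the level of theory I choose?

Let us begin with the bonds in `CC(C)=[C:7]=[O:6].O=[C:1]=[CH:4]Br>>CC(C)=[C:7]1[O:6][C:1](=O)[C@H:4]1Br`. Two bonds form, C4-C7 and C1-O6. No bond breaks outright: C4-C1 drops to a single bond and C7-O6 drops to a single bond. C4 carries the bromine, and C1 is the central carbon of `O=[C:1]=[CH:4]Br`. C7 is the central carbon of `CC(C)=[C:7]=[O:6]`, and O6 is its oxygen. The drawn product holds a four-membered ring of C7, O6, C1 and C4, and C7 keeps its double bond to the carbon bearing the two methyl groups.

The step drawn here, read from left to right, is a [2+2] cycloaddition of two ketenes to a 4-alkylidene beta-lactone (the diketene type).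

The saddle point and the minima on both sides were optimised at B3LYP-D3(BJ)/def2-SVP, and every other level here is a single point on those geometries. That leaves three open questions. What barrier does each level give for this one saddle point? What reaction energy goes with it? And by how much does each of the other levels differ from the level of the geometries?

The level is B3LYP-D3(BJ)/def2-SVP in the gas phase and the energies are given in electronic energy, unless something else is named; a barrier is counted from the separated molecules.

Let us take the barriers now: keeping the structures of the saddle point and of the minima on both sides as B3LYP-D3(BJ)/def2-SVP gave them, the barrier in electronic energy above the separated molecules in the gas phase is 17.9 kcal/mol at B3LYP-D3(BJ)/def2-SVP, 19.3 kcal/mol at B3LYP-D3(BJ)/def2-TZVP, 21.8 kcal/mol at M06-2X/def2-TZVP, 16.2 kcal/mol at PBE0-D3(BJ)/def2-SVP, 21.7 kcal/mol at ωB97X-D/def2-SVP and 22.5 kcal/mol at ωB97X-D/def2-TZVP. I have taken the levels by name, with each name and its two basis sets kept side by side, and we can keep that order for everything that comes next.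

Now for the other side of the step, the product set against the two starting molecules. The first entry in our order is a -36.4 kcal/mol reaction energy in electronic energy between the separate, relaxed molecules of the two sides at B3LYP-D3(BJ)/def2-SVP in the gas phase. Next comes a -30.5 kcal/mol reaction energy in electronic energy between the separate, relaxed molecules of the two sides at B3LYP-D3(BJ)/def2-TZVP//B3LYP-D3(BJ)/def2-SVP in the gas phase. The third entry is a -34.9 kcal/mol reaction energy in electronic energy between the separate, relaxed molecules of the two sides at M06-2X/def2-TZVP//B3LYP-D3(BJ)/def2-SVP in the gas phase. The fourth entry is a -43.9 kcal/mol reaction energy in electronic energy between the separate, relaxed molecules of the two sides at PBE0-D3(BJ)/def2-SVP//B3LYP-D3(BJ)/def2-SVP in the gas phase. The calculation then has a -40.7 kcal/mol reaction energy in electronic energy between the separate, relaxed molecules of the two sides at ωB97X-D/def2-SVP//B3LYP-D3(BJ)/def2-SVP in the gas phase. The order closes with a -35.2 kcal/mol reaction energy in electronic energy between the separate, relaxed molecules of the two sides at ωB97X-D/def2-TZVP//B3LYP-D3(BJ)/def2-SVP in the gas phase.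

That brings us back to your question: how far does each barrier stand from the one at the level of the geometries? We go through the names in the same order. Set against B3LYP-D3(BJ)/def2-SVP, B3LYP-D3(BJ)/def2-TZVP//B3LYP-D3(BJ)/def2-SVP raises the barrier, counted from the separated molecules, by 1.4 kcal/mol, both in electronic energy in the gas phase. Next in line, set against B3LYP-D3(BJ)/def2-SVP, M06-2X/def2-TZVP//B3LYP-D3(BJ)/def2-SVP raises the barrier, counted from the separated molecules, by 3.9 kcal/mol, both in electronic energy in the gas phase. Third, set against B3LYP-D3(BJ)/def2-SVP, PBE0-D3(BJ)/def2-SVP//B3LYP-D3(BJ)/def2-SVP lowers the barrier, counted from the separated molecules, by 1.7 kcal/mol, both in electronic energy in the gas phase. Fourth, set against B3LYP-D3(BJ)/def2-SVP, ωB97X-D/def2-SVP//B3LYP-D3(BJ)/def2-SVP raises the barrier, counted from the separated molecules, by 3.8 kcal/mol, both in electronic energy in the gas phase. Closing the order, set against B3LYP-D3(BJ)/def2-SVP, ωB97X-D/def2-TZVP//B3LYP-D3(BJ)/def2-SVP raises the barrier, counted from the separated molecules, by 4.6 kcal/mol, both in electronic energy in the gas phase.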